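`[CH2:4]=[N+:5]=[N-:8].C[C:3]([N+](=O)[O-])=[CH2:9]`

How does the barrier for the addition of `[CH2:4]=[N+:5]=[N-:8]` across an alkene depend on the group on C3, when that group is a nitro group in one member and an acetyl group in the other?

The nitro member uses the alkene `[CH2:9]=[C:3](C)[N+](=O)[O-]` and the acetyl member uses `[CH2:9]=[C:3](C)C(C)=O`. In both alkenes C3 bears a methyl group and the varied group, while C9 is a bare methylene end. C3 is itself a reacting atom: C4-C3 forms there, so the varied group stands directly on an atom that gains a bond. At the other end N8-C9 forms, and a five-membered ring closes.

The forecaster reasoned that the barrier would be set mainly by how low the empty pi orbital of the alkene lies. It argued that the nitro group would pull on the alkene more strongly than the acetyl group. The forecaster thought that the nitro group would deepen the electron deficiency at C3 as C4 begins to bond. It judged that the nitro group would bring no new repulsion to offset this. It reasoned that attack at C3 would not place the developing charge directly on the end bearing the group. The forecaster concluded that the group would act largely through orbital lowering and induction. The forecaster expected the nitro member to have the lower barrier and guessed a figure for the gap.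

The level is ωB97M-V/def2-TZVP//B3LYP-D3(BJ)/def2-SVP in the gas phase and the energies are given in electronic energy, unless something else is named; a barrier is counted from the separated molecules. The blind forecast that the nitro member would have the lower barrier holds: the barrier in electronic energy above the separated molecules at ωB97M-V/def2-TZVP//B3LYP-D3(BJ)/def2-SVP in the gas phase for the nitro member, 13.1 kcal/mol, is lower than that for the acetyl member, 14.9 kcal/mol. Now the size. The blind forecast of 2.5 kcal/mol for the gap by which the nitro member would lie below the other, both barriers taken in electronic energy above the separated molecules at ωB97M-V/def2-TZVP//B3LYP-D3(BJ)/def2-SVP in the gas phase, came out 0.7 kcal/mol too large, which counts as a hit. Going from the nitro member to the acetyl member, the barrier in electronic energy above the separated molecules at ωB97M-V/def2-TZVP//B3LYP-D3(BJ)/def2-SVP in the gas phase of the acetyl member lies 1.8 kcal/mol above that of the nitro member.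

Next come the two transition states. In each member the reacting atoms form a ring of five atoms, and the transition state of the acetyl member is s-trans. The bond to ask about next is C4-C3, on the carbon that bears the varied group, and then N8-C9, at the methylene end. Bond orders are Wiberg bond orders in the IAO basis, at B3LYP-D3(BJ)/def2-SVP. For these two bonds and their progress, the two members are about the same in the C4-C3 distance, the N8-C9 distance, the mean share of their change in bond order that the two forming bonds have made and the synchronicity, all at the transition state. Each member can then be taken on its own: at the transition state of the nitro member, N8-C9 and C4-C3 are about equally far along, and at the transition state of the acetyl member, N8-C9 and C4-C3 are about equally far along. As for the place on the path, the transition state is early in both members.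

The step ends in the ring `CC1([N+](=O)[O-])CN=NC1` for the nitro member and in `CC(=O)C1(C)CN=NC1` for the acetyl member. The reaction energy in electronic energy between the separate, relaxed molecules of the two sides at ωB97M-V/def2-TZVP//B3LYP-D3(BJ)/def2-SVP in the gas phase for the nitro member, -38.3 kcal/mol, is lower than that for the acetyl member, -35.1 kcal/mol. A final look goes to the barriers from the geometry calculations, and the barrier in electronic energy above the separated molecules at B3LYP-D3(BJ)/def2-SVP in the gas phase for the acetyl member, 11.5 kcal/mol, is higher than that for the nitro member, 9.6 kcal/mol.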